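`C[Si](C)(C)C[N:1]=[N+:7]=[N-:4].FC[C:3]#[CH:5]`

Start with what hangs on the reacting atoms. The azide carries a trimethylsilylmethyl group on N1, N7 in the middle has the formal plus charge, and N4 at the far end has the formal minus charge and no substituent. The alkyne is a terminal one: C5 bears a hydrogen, and C3 bears a fluoromethyl group, with the fluorine one carbon away from C3. The reaction as drawn is `C[Si](C)(C)C[N:1]=[N+:7]=[N-:4].FC[C:3]#[CH:5]>>C[Si](C)(C)C[n:1]1[n:7][n:4][cH:5][c:3]1CF`. The substituted nitrogen N1 pairs with the substituted carbon C3, and the bare end N4 pairs with C5, the carbon that holds the hydrogen. Two bonds form, N1-C3 and N4-C5, and the ring of the product is made up of N1, N7, N4, C5 and C3. Both groups end up on neighbouring ring atoms.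

The step drawn here, read from left to right, is a 1,3-dipolar cycloaddition of an azide to an alkyne.

The calculation optimised the saddle point and the minima on both sides at B3LYP-D3(BJ)/def2-SVP in the gas phase. At the saddle point the reacting atoms form a ring of five atoms. Every other level here is a single point on those same geometries: same atoms, same distances, a new recipe for the energy. A barrier quoted in a paper always carries the name of a level, and that raises plain questions for anyone planning to use one. How high is the barrier for this azide and this alkyne? How far does that number differ from one level to the next? What part does the dispersion term play?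

Energies are given in electronic energy at B3LYP-D3(BJ)/def2-SVP in the gas phase, unless something else is named, and a barrier is counted from the separated molecules. The step has an 11.2 kcal/mol barrier above the separated molecules, in electronic energy at B3LYP-D3(BJ)/def2-SVP in the gas phase. From one side to the other, the calculation has a reaction energy of -81.0 kcal/mol between the separate, relaxed molecules of the two sides, in electronic energy at B3LYP-D3(BJ)/def2-SVP in the gas phase.

Now take the dispersion term away and stay with the same functional and basis set. That leaves B3LYP/def2-SVP. The step then shows an 18.3 kcal/mol barrier above the separated molecules, in electronic energy at B3LYP/def2-SVP//B3LYP-D3(BJ)/def2-SVP in the gas phase. The two sides of the reaction stand at a reaction energy of -73.7 kcal/mol between the separate, relaxed molecules of the two sides, in electronic energy at B3LYP/def2-SVP//B3LYP-D3(BJ)/def2-SVP in the gas phase. At B3LYP-D3(BJ)/def2-SVP, in electronic energy, the D3(BJ) dispersion term lowers the barrier, counted from the separated molecules, by 7.1 kcal/mol.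

Next comes M06-2X/6-31G(d), with a different functional and a different basis set. On the same structures the step has a 15.0 kcal/mol barrier above the separated molecules, in electronic energy at M06-2X/6-31G(d)//B3LYP-D3(BJ)/def2-SVP in the gas phase. For the reaction as a whole there is a reaction energy of -86.1 kcal/mol between the separate, relaxed molecules of the two sides, in electronic energy at M06-2X/6-31G(d)//B3LYP-D3(BJ)/def2-SVP in the gas phase. With B3LYP-D3(BJ)/def2-SVP as the reference, M06-2X/6-31G(d)//B3LYP-D3(BJ)/def2-SVP gives a barrier, counted from the separated molecules, that is 3.8 kcal/mol higher, in electronic energy in the gas phase.

The final single point uses ωB97M-V/def2-TZVP. Here the step has a 17.2 kcal/mol barrier above the separated molecules, in electronic energy at ωB97M-V/def2-TZVP//B3LYP-D3(BJ)/def2-SVP in the gas phase. The two sides stand at a reaction energy of -79.4 kcal/mol between the separate, relaxed molecules of the two sides, in electronic energy at ωB97M-V/def2-TZVP//B3LYP-D3(BJ)/def2-SVP in the gas phase. With B3LYP-D3(BJ)/def2-SVP as the reference, ωB97M-V/def2-TZVP//B3LYP-D3(BJ)/def2-SVP gives a barrier, counted from the separated molecules, that is 6.0 kcal/mol higher, in electronic energy in the gas phase.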